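Let's begin with what the forecaster could see, and what not. It had the structures and the list of bonds that change, and it had no number from the calculation. You get the same view now: `c1cc[nH:2][c:11](=[O:9])c1.CC(C)(C)O[C@:1](Oc1ccccc1)([N@@H+:7]1[C@@H](Cc2ccccc2)CCC[C@H]1Cc1ccccc1)[O-:4]>>CC(C)(C)O[C@:1](Oc1ccccc1)([N:7]1[C@@H](Cc2ccccc2)CCC[C@H]1Cc1ccccc1)[OH:4].c1cc[n:2][c:11]([OH:9])c1`. As drawn, the step is a proton relay through 2-pyridone that turns a zwitterionic tetrahedral adduct into the neutral form.

Read the drawing with me. What does the pyridone bring? It has H2 on the ring nitrogen N2, and O9 doubly bonded to C11. What does the substrate bring? C1 bears a tert-butoxy group, a phenoxy group, the oxygen O4 with its negative charge, and the ring nitrogen N7, which carries H7 and a positive charge. N7 has a benzyl group on each ring carbon next to it. Now compare the right-hand side. Two bonds form, O4-H2 and H7-O9, and two break, N2-H2 and N7-H7.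

What would you make of that with no numbers? The forecaster reasoned that separated charges should be costly in the gas phase. It reasoned that the reactant should sit high in energy for that reason. The forecaster judged O4 to be a far stronger base than anything else present. The forecaster expected the transfer to O4 to run ahead, because it would be the more favourable one. The forecaster pictured H2 largely on O4 at the transition state, with O4-H2 only modestly longer than a normal hydroxyl bond. The forecaster reasoned that O9 should become strongly basic only once the ring had lost H2. It expected H7 to be the proton being handed over at the transition state, with N7-H7 clearly stretched. From all this the forecaster guessed one figure for the barrier.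

Now the calculation. Structures and energies were computed with a neural network potential named OrbMol v2. For what follows, counting starts at the path's first minimum, in gas-phase electronic energy; at the start of the path the molecules form one complex.

What is the barrier? The calculation yields a barrier that comes to 8.3 kcal/mol. The blind forecast of 3.0 kcal/mol for the barrier turned out 5.3 kcal/mol too low. The start is one located arrangement of the partners, in one conformer, which need not be the lowest.

And the energy of the whole step? Here you have a 3.5 kcal/mol reaction energy from start to end of the path, with the products still together as one complex. At this level the reactant complex lies below the product complex, so it sits lower than the forecaster expected.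

Turn now to the four bonds that change. The Wiberg bond orders come from GFN2-xTB.

Take H2. In the reactant, N2 holds it with N2-H2 measuring 1.05 Å at the start of the path. The product shows O4-H2 of length 0.99 Å at the end of the path. And at the saddle point? The optimised structure shows N2-H2 measuring 1.57 Å in the transition structure, next to an O4-H2 distance of 1.04 Å at the transition state. The guess of 1.12 Å for O4-H2 came out 0.08 Å too long. The bond orders of this proton are O4-H2 with a bond order of 0.69 and N2-H2 with a bond order of 0.17.

What about H7? In the reactant, N7 holds it with N7-H7 measuring 1.04 Å at the start of the path, and the product shows H7-O9 of length 0.99 Å at the path's end. You can read its bonds at the transition state through N7-H7 with a bond order of 0.49 at the transition state and H7-O9 with a bond order of 0.38. Beside the four bonds to hydrogen, the same structure carries C1-O4 with a bond order of 1.06 and O9-C11 with a bond order of 1.29. That leaves the lengths around H7, where the transition state has H7-O9 at 1.28 Å in the transition structure and an N7-H7 distance of 1.24 Å in the transition structure. The forecast of 1.22 Å for N7-H7 lay 0.02 Å too short. The potential was fitted to ωB97M-V/def2-TZVPD. The energy of the saddle point was lowered by three tenths of a kcal/mol, a correction fitted to DFT on similar steps. Zero-point energy is missing from the electronic energies, and a hydrogen moves in this step.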